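The forecaster pictured the whole step as the business of one silicon and two oxygens. Here is the drawing: `C/[C:1](=[CH:5]/[C:4](c1ccoc1)=[O:3])[O:2][SiH3:9]>>C[C:1](/[CH:5]=[C:4](/c1ccoc1)[O:3][SiH3:9])=[O:2]`. As drawn, from left to right, this step is a 1,5-shift of a silyl group between the two oxygens of a silyl enol ether of a 1,3-dicarbonyl compound.

Read from the drawing, the silicon starts on O2 and ends on O3, so O3-Si9 forms and O2-Si9 breaks. The rest of the change lies in the chain that joins the two oxygens. C1 carries the methyl group and O2, and it starts with a double bond to C5. C4 carries the furyl ring and starts as the carbonyl carbon, double-bonded to O3. In the product the pattern is reversed: C4-C5 rises to a double bond and C1-O2 rises to a double bond, while O3-C4 and C5-C1 each drop to a single bond.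

The forecaster thought silicon would tolerate a loosely pentacoordinate arrangement. It reasoned that both oxygens would be bound to silicon at once at the transition state. Each of those contacts should lie between a normal silicon-oxygen bond and a nonbonded distance. The forecaster judged the two oxygens to be in almost matching surroundings. It assumed the furyl ring would conjugate with the carbonyl at one end of the path and with the enol double bond at the other, and it concluded that the two ends would be close in energy. The forecaster expected a nearly symmetric, central transition state with the breaking bond slightly shorter than the forming one. For the height of the barrier, the forecaster argued that the cyclic arrangement was already present in the reactant and that the migrating group was small and unhindered. It thought that silicon would ease the bridging situation. The forecaster assumed that tightening the ring would add some cost. It concluded with one figure for the free-energy barrier and one length for each silicon-oxygen bond.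

Now to the optimised structures. The silicon begins on its first oxygen, with O2-Si9 at 1.73 Å at the reactant end of the path, and the saddle point has O2-Si9 at 1.89 Å at the transition state. For the breaking bond, the forecast of 1.93 Å for O2-Si9 was 0.04 Å too long, which counts as a hit. The new bond finishes as O3-Si9 at 1.73 Å at the product end of the path, and the saddle point has O3-Si9 at 1.90 Å at the transition state. The forecast of 1.97 Å for O3-Si9 was 0.07 Å too long, which counts as a hit.

A length tells only part of how far each bond has come. Charges are IAO charges and bond orders are Wiberg bond orders in the IAO basis, at B3LYP-D3(BJ)/def2-SVP. The saddle point carries a bond order of 0.48 for O2-Si9 at the transition state and a bond order of 0.47 for O3-Si9. Between the carbons of the chain it has a bond order of 1.32 for C4-C5 and a bond order of 1.37 for C5-C1. Toward the two oxygens of the chain stand a bond order of 1.37 for C1-O2 and a bond order of 1.35 for O3-C4. O3-Si9 stands at 58% of its change in bond order, and O2-Si9 stands at 40% of its change in bond order. The two forming and breaking bonds have made 49% of their change in bond order on average, with a synchronicity of 0.82 at the transition state. The blind forecast that the transition state would be central holds: the saddle point is central.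

Three atoms have charges worth setting side by side. Silicon carries a charge of 0.87 e on Si9 at the reactant end of the path and a charge of 0.85 e on Si9 at the transition state. On O2 the calculation has a charge of -0.53 e on O2 at the reactant end of the path and a charge of -0.48 e on O2 at the transition state. O3 shows a charge of -0.46 e on O3 at the reactant end of the path and a charge of -0.49 e on O3 at the transition state.

Energy comes last. Barriers are counted from the minimum at the reactant end of the path; unless something else is named they are given in free energy (harmonic, 1 atm), in the gas phase, at ωB97M-V/def2-TZVP//B3LYP-D3(BJ)/def2-SVP. For the overall step the calculation arrives at a -0.5 kcal/mol reaction energy in free energy (harmonic, 1 atm) between the minima at the two ends of the path at ωB97M-V/def2-TZVP//B3LYP-D3(BJ)/def2-SVP in the gas phase. The climb to the saddle point comes out as a barrier of 4.5 kcal/mol in free energy (harmonic, 1 atm) above the minimum at the reactant end of the path at ωB97M-V/def2-TZVP//B3LYP-D3(BJ)/def2-SVP in the gas phase. The blind forecast of 18.0 kcal/mol for the barrier in free energy (harmonic, 1 atm) above the minimum at the reactant end of the path at ωB97M-V/def2-TZVP//B3LYP-D3(BJ)/def2-SVP in the gas phase was 13.5 kcal/mol too high.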